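`C[C@H:8]1[CH:4]=[C:6](C=O)[CH2:9][C:1]1=[O:5]>>C/[CH:8]=[CH:4]/[C:6](C=O)=[CH2:9].[C-:1]#[O+:5]`

`C[C@@H:8]1[CH:4]=[C:6](Br)[CH2:9][C:1]1=[O:5]>>C/[CH:8]=[CH:4]/[C:6](Br)=[CH2:9].[C-:1]#[O+:5]`

As drawn, from left to right, either reaction is a cheletropic loss of carbon monoxide from a cyclic ketone to a diene.

One swap separates the two structures: the formyl member carries a formyl group on C6, and the bromo member carries a bromine atom on that same carbon. Each reactant is a five-membered cyclic ketone with one double bond in the ring. Around the ring: the carbonyl carbon C1, double-bonded to O5, is joined to C8 and C9; C8 bears a methyl group and is joined to C4; C4 is double-bonded to C6; C6 is joined to C9. In both members C8-C1 breaks and C9-C1 breaks. Then C8-C4 rises to a double bond, C6-C9 rises to a double bond, C1-O5 rises to a triple bond, and C4-C6 drops to a single bond. The varied carbon C6 stands next to C9, an atom that loses its bond to C1. The products are carbon monoxide, made of C1 and O5, and an open-chain diene.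

No structure is optimised anew for either level: the geometries are those of B3LYP-D3(BJ)/def2-SVP; the zero of both barriers is the reactant at its lowest located minimum; every barrier below is an electronic energy in the gas phase; no lower barrier is named where the two lie within 1.0 kcal/mol.

For the formyl member the barrier at B3LYP-D3(BJ)/def2-SVP is 49.6 kcal/mol, for the bromo member it is 51.5 kcal/mol; the formyl member's is the lower by 1.9 kcal/mol.

The formyl member's barrier stands at 46.2 kcal/mol and the bromo member's at 47.8 kcal/mol at B3LYP-D3(BJ)/def2-TZVP; the formyl member's is the lower by 1.6 kcal/mol.

Between B3LYP-D3(BJ)/def2-SVP and B3LYP-D3(BJ)/def2-TZVP the two barriers move by -3.4 kcal/mol (the formyl member) and -3.7 kcal/mol (the bromo member); the bromo member's barrier less the formyl member's makes a gap of +1.9 kcal/mol before the change and of +1.6 kcal/mol after, a move of 0.3 kcal/mol.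

Across 320 counted pairs of 264 reactions in this class, barriers move by 3.4 kcal/mol in the median, gaps by 0.2 kcal/mol, each taken without its sign; in eight of ten pairs the gap moves by 0.5 kcal/mol at most; among the 131 pairs with a called gap at B3LYP-D3(BJ)/def2-SVP the order is the same at B3LYP-D3(BJ)/def2-TZVP for 107, the other way round for none and too close to call for 24; the count holds this pair too.

For a further pair of this class, the gap at B3LYP-D3(BJ)/def2-TZVP is estimated as the gap at B3LYP-D3(BJ)/def2-SVP, plus or minus 0.5 kcal/mol in eight cases of ten; a single barrier is another matter: its median move, 3.4 kcal/mol, is at least twice the gap's, 0.2 kcal/mol; how true either level is lies outside these numbers.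

For this pair the gap's move is 0.3 kcal/mol: within the 0.5 kcal/mol of eight in ten; the order of the two holds, with the formyl member the lower at B3LYP-D3(BJ)/def2-SVP as at B3LYP-D3(BJ)/def2-TZVP.

How often such an estimate holds was counted on some computed cases of the class; for further cases it may hold less often.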